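`C[C:5](C)=[CH:1]F.O=[N+]([O-])c1cccc([C:7](=[O:6])[O:10][OH:3])c1>>C[C:5]1(C)[C@H:1](F)[O:3]1.O=[N+]([O-])c1cccc([C:7]([OH:6])=[O:10])c1`

`C[C:5](C)=[CH:1]F.Clc1ccc([C:7](=[O:6])[O:10][OH:3])cc1>>C[C:5]1(C)[C@H:1](F)[O:3]1.Clc1ccc([C:7]([OH:6])=[O:10])cc1`

Read from left to right, both reactions drawn here are of one class: each is an epoxidation of an alkene by a peracid (the Prilezhaev reaction).

Both reactions use the same alkene: C5 carries two methyl groups, C1 carries a fluorine and a hydrogen, and a double bond joins the two carbons. Both use a peracid as the oxidant: C7 is double-bonded to O6 and single-bonded to O10, O10 is bonded to O3, and O3 carries H3. The bond changes are also shared. O3 is the oxygen handed to the alkene: C5-O3 forms and C1-O3 forms. O3-O10 breaks and O3-H3 breaks, and H3-O6 forms. C5-C1 drops to a single bond, C7-O6 drops to a single bond, and O10-C7 rises to a double bond.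

The one thing changed is the aryl group on C7. In the 3-nitrophenyl member, it is a benzene ring with a nitro group meta to the ring carbon bonded to C7. In the 4-chlorophenyl member, it is a benzene ring with a chlorine para to that carbon. C7 keeps the same three neighbours, and it sits next to O6 and O10, which both gain or lose a bond. The changed group is therefore attached next to the reacting oxygens, with the nitro group or chlorine out on the ring.

The alkene ends as an epoxide, a three-membered ring of two carbons and one oxygen, with both methyl groups on one ring carbon and the fluorine on the other. The peracid ends as the matching benzoic acid, with its aryl group untouched.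

Both kinds of energy are asked on one set of geometries, optimised at B3LYP-D3(BJ)/def2-SVP, with the harmonic frequencies from there; both members' barriers are counted from the separated molecules; the barriers are told at B3LYP-D3(BJ)/def2-SVP, in the gas phase, all of them; gaps of 1.0 kcal/mol or less are left uncalled; zero-point-corrected means that the zero-point energy of the harmonic vibrations is added to the electronic energy.

In electronic energy, the 3-nitrophenyl member has a barrier of 7.6 kcal/mol and the 4-chlorophenyl member one of 9.4 kcal/mol; the gap is 1.8 kcal/mol, and the lower barrier is the 3-nitrophenyl member's.

The barriers in the zero-point-corrected energy are 7.3 kcal/mol for the 3-nitrophenyl member and 9.1 kcal/mol for the 4-chlorophenyl member: the 3-nitrophenyl member has the lower one, by 1.8 kcal/mol.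

Going from electronic energy to the zero-point-corrected energy, the barrier of the 3-nitrophenyl member moves by -0.3 kcal/mol, that of the 4-chlorophenyl member by -0.3 kcal/mol; the gap, the 4-chlorophenyl member's barrier less the 3-nitrophenyl member's, stays at +1.8 kcal/mol: no move, to the tenth.

With 551 pairs of 404 reactions of this class counted, barriers move by 0.2 kcal/mol in the median, gaps by 0.1 kcal/mol, each taken without its sign; in eight of ten pairs the gap moves by 0.3 kcal/mol at most; the order that is called in electronic energy, in 390 pairs, stands in the zero-point-corrected energy in 380, is turned round in none and is too close to call in 10; the count holds this pair too.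

With a further pair of the class in view, carry the gap over from electronic energy to the zero-point-corrected energy unchanged and allow 0.3 kcal/mol, which covers eight cases of ten; the barriers themselves move at least twice as far: 0.2 kcal/mol in the median against 0.1 kcal/mol; what is counted is how the change of the kind of energy carries through a pair, not the error of the harmonic treatment.

Here the gap moves by 0.0 kcal/mol and so lies within the 0.3 kcal/mol that eight of ten keep; and the order stands: the lower barrier is the 3-nitrophenyl member's in electronic energy and in the zero-point-corrected energy.

How often such an estimate holds was counted on some computed cases of the class; for further cases it may hold less often.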